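`NC(C[CH:6]=[CH2:4])[CH:9]([OH:2])[CH3:5]`

Let us take the board from the left. C9 carries a hydroxyl group, O2 with its hydrogen H2, and a methyl group, C5. Next to C9 stands the carbon with the amino group, and from that carbon a methylene group leads on to the alkene, with C6 as its inner carbon and C4 as its terminal methylene end. The whole change, as drawn, is `NC(C[CH:6]=[CH2:4])[CH:9]([OH:2])[CH3:5]>>NC(C[CH:6]([CH3:4])[CH3:5])[CH:9]=[O:2]`, and the plain structures are `C=CCC(N)C(C)O` on the left and `CC(C)CC(N)C=O` on the right.

On the right, C9 is the carbon of an aldehyde group, with O2 doubly bonded to it, and C6 carries two methyl groups, C4 and C5. The amino group and its carbon stay as they are. We can read the bookkeeping off the two drawings. C4-H2 forms and O2-H2 breaks, so H2 passes from oxygen to carbon. C6-C5 forms and C5-C9 breaks, so the methyl carbon C5 passes from C9 to C6. C9-O2 rises to a double bond, and C6-C4 drops to a single bond. The reacting atoms H2, O2, C9, C5, C6 and C4 form a ring of six atoms at the transition state.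

Now we fix our terms for the walk along the path. Bond orders are Wiberg bond orders in the IAO basis. For the energies, the level is B3LYP-D3(BJ)/def2-SVP in the gas phase and the energies are given in electronic energy, unless something else is named; a barrier is counted from the minimum at the reactant end of the path.

Take the bonds to H2 and the bonds to C5 on the climb: at 26% of the stretch of the path in which the bonds change the electronic energy at B3LYP-D3(BJ)/def2-SVP in the gas phase is 75.2 kcal/mol above the minimum at the reactant end of the path, with C4-H2 at 1.30 Å (bond order 0.53), C6-C5 at 2.35 Å (0.15), O2-H2 at 1.44 Å (0.35), C5-C9 at 1.76 Å (0.83).

Where along this stretch does the transition state lie? The transition state comes at 40% of the stretch of the path in which the bonds change.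

How high does it stand? The computed climb comes to a barrier of 80.7 kcal/mol in electronic energy above the minimum at the reactant end of the path at B3LYP-D3(BJ)/def2-SVP in the gas phase. Right beside it we write a barrier of 86.7 kcal/mol in electronic energy above the minimum at the reactant end of the path at ωB97M-V/def2-TZVP//B3LYP-D3(BJ)/def2-SVP in the gas phase.

How far have the four bonds come there, going by bond order? The four forming and breaking bonds have made 57% of their change in bond order at the transition state, on average: by that measure (under 40% early, over 60% late) it is central; where it lies on the way, in per cent of the stretch, is another measure.

Do the bonds change together or one after the other? Along the path O2-H2 changes before C5-C9, and along the path C4-H2 changes before C6-C5.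

For the two bonds to H2, O2-H2 is half changed at 23% of the stretch of the path in which the bonds change, and C4-H2 is half changed at 24% of that stretch. For the two bonds to C5, C5-C9 is half changed at 48% of that stretch, and C6-C5 is half changed at 51% of that stretch. Along the path the bonds change in one stage.

We turn to C5 again, now with C6-C5 and C5-C9 at a point beyond the transition state: at 75% of the stretch of the path in which the bonds change the electronic energy at B3LYP-D3(BJ)/def2-SVP in the gas phase is 59.2 kcal/mol above the minimum at the reactant end of the path, with C4-H2 at 1.10 Å (bond order 0.90), C6-C5 at 2.03 Å (0.79), O2-H2 at 1.87 Å (0.04), C5-C9 at 2.16 Å (0.18).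

At 75% of that stretch the path is not yet at its end: the energy there lies 71.0 kcal/mol above the minimum at the product end of the path. Between the two minima, the calculation gives a reaction energy of -11.8 kcal/mol in electronic energy between the minima at the two ends of the path at B3LYP-D3(BJ)/def2-SVP in the gas phase.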